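`COc1ccc([C:7](=[S:2])[O:3][c:4]2ccccc2)cc1`

Notes for myself on this one. C4-S2 has to be made and C4-O3 has to be broken in `COc1ccc([C:7](=[S:2])[O:3][c:4]2ccccc2)cc1>>COc1ccc([C:7]([S:2][c:4]2ccccc2)=[O:3])cc1`. The step drawn here, read from left to right, is a 1,3 shift of an aryl group from oxygen to sulfur in O-aryl thiono compounds.

Reading the drawing, slowly. C7 carries the methoxyphenyl ring in both structures, with the methoxy group on the ring carbon para to C7. On the left, C7 has a double bond to S2 and a single bond to O3, and O3 holds the unsubstituted phenyl ring through C4. On the right, C7 has a double bond to O3 and a single bond to S2, and S2 holds that phenyl ring through C4. So O3-C7 rises to a double bond and C7-S2 drops to a single bond. Both O3 and S2 stay on C7 in the two structures, and C4 keeps its two ring neighbours. Left and right hold the same atoms, so the two structures are isomers. C4 is the atom that changes partner, from O3 to S2, and those two atoms are both bonded to C7.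

Three things are open for me: where the transition state lies, how high it stands, and how far the bond changes have come there.

Conventions for all of this: unless the sentence names something else, read every energy as electronic energy at B3LYP-D3(BJ)/def2-SVP in the gas phase and every barrier as measured from the minimum at the reactant end of the path. Also, the bond orders are of Wiberg's kind, in the IAO basis.

Now the path. Look at C4 and its two partners, S2 and O3: at 2% of the stretch of the path in which the bonds change, the electronic energy at B3LYP-D3(BJ)/def2-SVP in the gas phase is 16.7 kcal/mol above the minimum at the reactant end of the path, with C4-S2 at 2.58 Å (bond order 0.07), C4-O3 at 1.46 Å (0.90).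

Where does the transition state lie? The transition state comes at 49% of the stretch of the path in which the bonds change.

How high does it stand? The climb comes out as a barrier of 41.5 kcal/mol in electronic energy above the minimum at the reactant end of the path at B3LYP-D3(BJ)/def2-SVP in the gas phase, with a barrier of 42.8 kcal/mol in electronic energy above the minimum at the reactant end of the path at ωB97M-V/def2-TZVP//B3LYP-D3(BJ)/def2-SVP in the gas phase right beside it.

How far have the bond changes come at that saddle point? Judged by how far the bond changes have come at the transition state, 54% on average (under 40% early, over 60% late), the transition state is central; the per cent of the stretch says where it lies on the way, which is another measure. The path runs in one stage.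

Beyond the saddle point, what do C4-S2 and C4-O3 look like? At 76% of the stretch of the path in which the bonds change, the electronic energy at B3LYP-D3(BJ)/def2-SVP in the gas phase is 29.7 kcal/mol above the minimum at the reactant end of the path, with C4-S2 at 2.10 Å (bond order 0.86), C4-O3 at 2.11 Å (0.12).

The path goes on beyond the point at 76% of that stretch: the energy there is still 38.9 kcal/mol above the minimum at the product end of the path. Overall the step has a -9.2 kcal/mol reaction energy in electronic energy between the minima at the two ends of the path at B3LYP-D3(BJ)/def2-SVP in the gas phase.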